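The forecaster had the drawing to work from: two structures, the bonds that change, the level, the medium and the question asked. Every number of the calculation stayed out of its sight.

The reaction as drawn is `C[C:8](=[O:5])[C:4](C1CCC1)=[C:6]=[O:2].C[C:1]#[CH:10]>>C[c:8]1[o:5][c:1](C)[cH:10][c:6](=[O:2])[c:4]1C1CCC1`. As drawn, from left to right, this step is a [4+2] cycloaddition of an alpha-oxoketene with an alkyne to a 4H-pyran-4-one. Partner A is `C[C:8](=[O:5])[C:4](=[C:6]=[O:2])C1CCC1`, which bears O2, C4, O5, C6 and C8, and partner B is `[CH:10]#[C:1]C`, which bears C1 and C10.

In partner A, O5 is double-bonded to C8, C8 is joined to C4, and C4 is double-bonded to C6, which also carries O2. C4 bears the cyclobutyl ring and C8 a methyl group. In partner B, C1 carries a methyl group and C10 a hydrogen. Two new bonds are drawn, O5-C1 and C6-C10. The product has a six-membered ring. Read around that ring, the atoms run O5, C1, C10, C6, C4, C8, and O2 stays outside it as a carbonyl oxygen on C6.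

The forecaster pictured the chain from O5 through C8 and C4 to C6 as the four-atom part and the alkyne as the two-atom part. The forecaster reasoned that C6 would be the electrophilic centre of the ketene unit. It expected C10 to carry the larger frontier-orbital coefficient of the alkyne and to be the easier end to reach. On that reading C6-C10 should lead. The forecaster thought that O5 would be a weak partner and that the methyl group on C1 would hold that end back. So O5-C1 should trail C6-C10 and should stay long at the transition state. The forecaster reasoned that an alkyne with no activating group would be a reluctant partner, and that the stable new ring would pay back part of the cost. The forecaster concluded that so strongly exothermic a reaction should reach its transition state early on the path. The forecaster guessed a figure for the barrier and for each of the two distances.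

Now the calculation. The path has a single stage, and its saddle point carries a single imaginary frequency of 417i cm-1. Start with the carbon-oxygen contact, where the optimised structure has O5-C1 measuring 2.34 Å at the transition state. The forecast of 2.55 Å for O5-C1 was 0.21 Å too long. Across the other gap the computed geometry has C6-C10 measuring 1.99 Å. The forecast of 2.15 Å for C6-C10 was 0.16 Å too long. The finished ring has O5-C1 measuring 1.35 Å at the product end of the path and C6-C10 measuring 1.46 Å.

How far have these two bonds come by a second ruler? Charges are IAO charges and bond orders are Wiberg bond orders in the IAO basis, at B3LYP-D3(BJ)/def2-SVP. The saddle point has O5-C1 with a bond order of 0.11 at the transition state and C6-C10 with a bond order of 0.39. Set against the whole journey, O5-C1 has made 11% of its change in bond order, and C6-C10 has made 36% of its change in bond order. The two forming bonds have made 23% of their change in bond order on average. The blind forecast that the transition state would be early holds: this is an early transition state. C6-C10 is further along than O5-C1 at the transition state. Turning to the motion across the saddle point, C6-C10 makes up 81% of the stretching of the two forming bonds in the imaginary mode.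

The bonds already present in the partners are part of the same motion. Within partner A the transition state has C8-C4 with a bond order of 1.19 at the transition state, O5-C8 with a bond order of 1.63 and C4-C6 with a bond order of 1.40. Partner B there has C1-C10 with a bond order of 2.45.

That leaves the price of the reaction. The level is ωB97M-V/def2-TZVP//B3LYP-D3(BJ)/def2-SVP in the gas phase and the energies are given in electronic energy with zero-point energy, unless something else is named; a barrier is counted from the separated molecules. For the orbitals, the gap from the HOMO of partner A to the LUMO of partner B at B3LYP-D3(BJ)/def2-SVP, 7.9 eV, is larger than the gap from the HOMO of partner B to the LUMO of partner A at B3LYP-D3(BJ)/def2-SVP, 5.9 eV. On the cost of reaching the saddle point, the 21.3 kcal/mol of electronic energy to distort partner A, the 8.1 kcal/mol of electronic energy to distort partner B and the electronic interaction energy of -13.6 kcal/mol between them add up to the barrier of 15.8 kcal/mol in electronic energy above the separated molecules at B3LYP-D3(BJ)/def2-SVP in the gas phase. Between the two ends of the step the calculation places a reaction energy of -52.9 kcal/mol in electronic energy with zero-point energy between the separate, relaxed molecules of the two sides at ωB97M-V/def2-TZVP//B3LYP-D3(BJ)/def2-SVP in the gas phase. The climb to the saddle point comes out as a barrier in electronic energy with zero-point energy above the separated molecules at ωB97M-V/def2-TZVP//B3LYP-D3(BJ)/def2-SVP in the gas phase that comes to 23.0 kcal/mol. The blind forecast of 27.0 kcal/mol for the barrier in electronic energy with zero-point energy above the separated molecules at ωB97M-V/def2-TZVP//B3LYP-D3(BJ)/def2-SVP in the gas phase was 4.0 kcal/mol too high.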